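`C[N:2](C)/[C:8](N)=[CH:4]\[C:6](=O)O`

N2-C6 has to be made, and C6-C4 and N2-C8 have to be broken, in `C[N:2](C)/[C:8](N)=[CH:4]\[C:6](=O)O>>C[N:2](C)[C:6](=O)O.N[C:8]#[CH:4]`. A carbon-nitrogen bond forms, a carbon-carbon bond breaks, a carbon-nitrogen bond breaks and a carbon-carbon double bond becomes a triple bond: this step and the other members of its class, steps that start from one molecule, taken from a public data set and computed anew, share this pattern of bonds. Membership goes by the changing bonds and by which of them share an atom, not by what else the molecule bears; the largest member has 10 non-hydrogen atoms.

The starting material is one alkene with a carboxylic acid on it. C8 carries two nitrogens, the dimethylamino nitrogen N2 and a primary amino group, and its double bond runs to C4. C4 has one hydrogen and the acid carbon C6, which holds the carbonyl oxygen and the hydroxyl group. As drawn, N2 and C6 stand cis across the double bond. N2 carries two methyl groups and no hydrogen, and it has no bond to C6 in the starting material. At the saddle point N2, C8, C4 and C6 form a ring of four atoms. Two molecules come out of the one. The new N2-C6 bond makes `C[N:2](C)[C:6](=O)O`, a carbamic acid, where C6 now bears N2 in the place of C4. The other product is `[CH:4]#[C:8]N`, with a triple bond between C8 and C4, the primary amino group on C8 and the single hydrogen on C4.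

The two barriers are taken from the minimum at the reactant end of the path; one level serves throughout, B3LYP-D3(BJ)/def2-SVP in the gas phase, for geometries and harmonic frequencies too; in this class one molecule passes through the saddle point. A barrier with zero-point energy is the electronic barrier plus the change in the energy that vibrations retain at absolute zero. For this step the calculation gives 85.7 kcal/mol in electronic energy and 81.7 kcal/mol with zero-point energy: its correction is -4.0 kcal/mol. 50 steps counted for the class: a median correction of -2.8 kcal/mol, four in five between -3.8 kcal/mol and -2.2 kcal/mol; this step's correction lies under that range. With 2.8 kcal/mol taken off, the electronic barrier met the barrier with zero-point energy within 1.0 kcal/mol in at least four of five counted steps; the same serves for a further step of the class. On this step the rule predicts 82.9 kcal/mol, the calculation finds 81.7 kcal/mol, 1.2 kcal/mol away, outside the margin.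

How often such an estimate holds was counted on some computed cases of the class; for further cases it may hold less often.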